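How near can somebody come to the barrier and the key bond lengths of this step, given only the structures?

Begin with what the forecaster could see, and what it could not. It had the structures, the list of bonds that change and the question, and it had no number from the calculation. The step is drawn as `c12cc(Cn3c(c([cH:1][c:9]([O:3][CH2:5][CH:7]=[CH2:2])c3=O)CC(C)C)-c3ccnc(Cc4ccccc4)c3)ccc1cccc2>>n1c(Cc2ccccc2)cc(cc1)C1N(Cc2cc3ccccc3cc2)C(=O)[C:9](=[O:3])[C@@H:1](C=1CC(C)C)[CH2:2][CH:7]=[CH2:5]`.

As drawn, the step is the Claisen rearrangement of an allyl aryl ether.

Read the drawing slowly. In the reactant, O3 joins the ring carbon C9 to the allyl chain of C5, C7 and C2, and C1 is the ring carbon next to C9, bearing one hydrogen. In the product, C2-C1 is a new bond and C5-O3 is lost. C9-C1 drops to a single bond and O3-C9 becomes double. On the allyl chain, C7-C5 turns into a double bond and C2-C7 turns into a single bond.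

Now follow the forecaster's thinking. It reasoned that a phenyl ring would pay a heavy price for giving up its aromatic character. The forecaster argued that a pyridone ring should pay less for this. It thought the C9-C1 double bond would behave like that of a localized enol ether. It expected the neighbouring lactam carbonyl to help with the charge developing on the oxygen. The forecaster concluded that the barrier should lie noticeably below that of the phenyl case. For the geometry, it pictured a dissociative transition state. It expected C5-O3 to be stretched beyond its normal length. It expected C2-C1 to remain long, with breaking slightly in advance of forming.

Now to the calculation, and first to what stands behind its numbers.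

Both geometries and energies rest on the neural network potential OrbMol v2. For all that comes below, values are gas-phase electronic energy, counted from the reactant-side minimum.

Comparing the two sides of the step, the computation shows a reaction energy that comes to -0.4 kcal/mol between the path's two minima. For the step itself, the computed figure is a barrier that comes to 33.8 kcal/mol. The blind forecast of 32.0 kcal/mol for the barrier ended up 1.8 kcal/mol too low. The path was traced from a single initial conformer.

Next, the saddle point. GFN2-xTB supplied the bond orders, of Wiberg's kind. The ring bonds show a C9-C1 bond order of 1.29 in the transition state and an O3-C9 bond order of 1.46. The allyl chain shows a C7-C5 bond order of 1.45 and a C2-C7 bond order of 1.49.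

Turn to the bond that breaks, where the saddle point carries a C5-O3 bond order of 0.34. The reactant has C5-O3 of length 1.44 Å at the path's start, and the saddle point has C5-O3 of length 2.02 Å in the transition structure. The forecast of 2.10 Å for C5-O3 was 0.08 Å too long.

The bond that forms remains. The saddle point carries a C2-C1 bond order of 0.33. The product has a C2-C1 separation of 1.55 Å at the end of the path, and the saddle point has a C2-C1 separation of 2.21 Å at the transition state. The guess of 2.32 Å for C2-C1 was 0.11 Å too long. The potential mimics ωB97M-V/def2-TZVPD. A correction fitted to DFT on steps of this kind lowered the energy of the saddle point by three tenths of a kcal/mol.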